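The problem as it is set. Given `O[CH:8]=[O:6].C[C:4](N)=[CH2:2]>>C[C:4]1(N)[CH:8](O)[O:6][CH2:2]1`, how high is the barrier for this step, and what is the reaction energy? The convention for the answer: the level is B3LYP-D3/TZVP in the gas phase and the energies are given in electronic energy, unless something else is named; a barrier is counted from the separate reactants, each as the data set optimised it on its own. The energies are the RGD1 data set's own, at B3LYP-D3/TZVP; the set assigned the saddle point to this reaction with a trained classifier and reports no path followed from it at a DFT level; bond orders and charges are ours, at B3LYP-D3(BJ)/def2-SVP on the data set's geometries.

I begin with the structures. One reactant is `[O:6]=[CH:8]O`, the other is `[CH2:2]=[C:4](C)N`. The product `C[C:4]1(N)[CH2:2][O:6][CH:8]1O` is one molecule with a ring of four atoms. I read the labels. C4 carries the methyl group and the amino group. C2 is the methylene end. C8 carries the hydroxyl group and is doubly bonded to O6.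

Which bonds change? C4-C8 forms. C2-O6 forms. C4-C2 drops to a single bond. C8-O6 drops to a single bond. The four reacting atoms are the four ring atoms of the product, so the transition state has a ring of four atoms. I commit to that and go on.

What would one guess for the height from the structures alone? The forecaster reasoned that a thermal four-centre addition should be unfavourable by its orbitals. It reasoned that the nitrogen lone pair should push electron density onto C2 and leave C4 partly positive. The forecaster judged C8 to be the electrophilic centre of the acid and O6 its electron-rich atom. It concluded that the two new bonds would pair like with like, so that neither could be driven by a donor-acceptor interaction. The forecaster therefore expected a four-centre arrangement with no relief from charge separation.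

Now the height itself. The calculation gives a barrier of 61.4 kcal/mol in electronic energy at B3LYP-D3/TZVP in the gas phase (above the separate reactants, each as the data set optimised it on its own). On the barrier, the blind forecast of 38.0 kcal/mol for the barrier in electronic energy at B3LYP-D3/TZVP in the gas phase (above the separate reactants, each as the data set optimised it on its own) came out 23.4 kcal/mol too low.

Next question: where do the two sides stand against each other? The calculation gives a reaction energy of 11.7 kcal/mol in electronic energy at B3LYP-D3/TZVP in the gas phase (between the molecules of the two sides, each as the data set optimised it on its own). For the back reaction, opening the ring, it gives a reverse barrier of 49.7 kcal/mol in electronic energy at B3LYP-D3/TZVP in the gas phase (above the product as the data set optimised it on its own).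

Now the geometry of the saddle point. How long are the two forming bonds there? The forecaster expected both bonds to be roughly equally formed. It reasoned that the carbon-oxygen contact should be the shorter of the two. The forecaster thought that the carbon-carbon contact would be longer because both carbons carry substituents.

The calculated saddle point shows C4-C8 at 1.92 Å and C2-O6 at 2.01 Å at the transition state. The guess that the carbon-oxygen contact would be the shorter of the two did not hold. On the carbon-carbon distance, the forecast of 2.15 Å for C4-C8 came out 0.23 Å too long. On the carbon-oxygen distance, the forecast of 2.00 Å for C2-O6 came out 0.01 Å too short, which counts as a hit.

How much bonding is there at these distances? I need a definition: bond orders are Wiberg bond orders in the IAO basis and charges are IAO charges, at B3LYP-D3(BJ)/def2-SVP on the data set's geometries. For the forming bonds, the bond order of C4-C8 at the transition state, 0.45, is larger than that of C2-O6, 0.35. The two former double bonds appear as C4-C2 with a bond order of 1.23 at the transition state and C8-O6 with a bond order of 1.23. On how far each new bond has come: C4-C8 stands at 49% of its change in bond order, and C2-O6 stands at 36% of its change in bond order. On the position, the transition state is central. The four changes give a synchronicity of 0.85 at the transition state.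

Where does the charge sit in the ring? The carbonyl pair shows C8 with a charge of 0.40 e at the transition state and O6 with a charge of -0.59 e. The alkene pair shows C4 with a charge of 0.00 e and C2 with a charge of -0.05 e.

Both questions of the problem now have their numbers.

Answer: a barrier of 61.4 kcal/mol in electronic energy at B3LYP-D3/TZVP in the gas phase (above the separate reactants, each as the data set optimised it on its own); a reaction energy of 11.7 kcal/mol in electronic energy at B3LYP-D3/TZVP in the gas phase (between the molecules of the two sides, each as the data set optimised it on its own).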